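I start with what is drawn. The reactant is `[H]/[C-:3]=[C:7](/[NH2:1])[N+:2](=C)[CH:6]=C`. C7 is the hub. It carries the amino nitrogen N1, it is double-bonded to the carbanion carbon C3, and it is bonded to the cationic nitrogen N2. N2 bears a methylene group through a double bond, and it bears a vinyl group through C6. C3 holds one hydrogen and the negative formal charge. The molecule as a whole is neutral.

Now the products. One is `C=[N:2][C:7]#[CH:3]`. The other is `C=[CH:6][NH2:1]`. I compare the connections. The amino group ends up on the vinyl carbon C6, so N1-C6 forms. N1 leaves the hub, so N1-C7 breaks. The vinyl group leaves the cationic nitrogen, so C6-N2 breaks. C7-C3 is drawn double in the reactant and triple in the product. The formal charges are gone on the product side.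

I count the reacting atoms. N1, C7, N2 and C6 make a ring of four atoms at the transition state. Two sides of that ring open, one side closes, and the fourth side, N2-C7, stays bonded.

My questions are these. Where on the path does the transition state lie? How high is it? Do the three bond changes go together or one after the other? Does the path run through in one go?

I need conventions in place. For bonding, by bond order is meant the Wiberg bond order in the IAO basis. For energies, what follows is electronic energy at B3LYP-D3(BJ)/def2-SVP in the gas phase wherever nothing else is named, with each barrier counted from the minimum at the reactant end of the path.

I begin at the reactant end of the stretch and look at the distance between the amino nitrogen and the vinyl carbon, and at the two bonds due to open. The calculation gives that at 1% of the stretch of the path in which the bonds change the electronic energy at B3LYP-D3(BJ)/def2-SVP in the gas phase is 9.1 kcal/mol above the minimum at the reactant end of the path, with N1-C6 at 2.34 Å (bond order 0.07), N1-C7 at 1.43 Å (1.00), C6-N2 at 1.46 Å (0.96).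

Next I want the top. I ask where it sits. According to the calculation, the transition state comes at 35% of the stretch of the path in which the bonds change. I look at the same three contacts there, and the calculation gives that at 35% of the stretch of the path in which the bonds change the electronic energy at B3LYP-D3(BJ)/def2-SVP in the gas phase is 38.7 kcal/mol above the minimum at the reactant end of the path, with N1-C6 at 1.70 Å (bond order 0.66), N1-C7 at 1.49 Å (0.87), C6-N2 at 1.72 Å (0.60). Judging that position is a separate matter: judged by how far the bond changes have come, the transition state is early.

How high is that as a barrier? The calculation gives a barrier in electronic energy above the minimum at the reactant end of the path at B3LYP-D3(BJ)/def2-SVP in the gas phase that comes to 38.7 kcal/mol. On the same geometries, a second calculation gives a barrier in electronic energy above the minimum at the reactant end of the path at ωB97M-V/def2-TZVP//B3LYP-D3(BJ)/def2-SVP in the gas phase that comes to 36.4 kcal/mol.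

I move on past the top. What I watch now is the link between the amino nitrogen and the hub carbon, beside the other two contacts. The calculation gives that at 49% of the stretch of the path in which the bonds change the electronic energy at B3LYP-D3(BJ)/def2-SVP in the gas phase is 29.8 kcal/mol above the minimum at the reactant end of the path, with N1-C6 at 1.53 Å (bond order 0.90), N1-C7 at 1.57 Å (0.77), C6-N2 at 1.95 Å (0.27).

Is there any resting place on the way? In the calculation, the path runs in one stage.

That leaves the sequence. I take each bond at its midpoint of change. For the new bond, N1-C6 is half changed at 33% of the stretch of the path in which the bonds change. For the bond from the vinyl carbon to the cationic nitrogen, C6-N2 is half changed at 38% of that stretch. For the bond from the amino nitrogen to the hub, N1-C7 is half changed at 75% of that stretch.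

I close with the calculation's own ordering, which gives two statements: along the path N1-C7 lags behind N1-C6, and along the path N1-C7 lags behind C6-N2.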